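`C/[CH:9]=[CH:8]/[CH2:4][O:7]/[CH:5]=[CH:2]\c1cccc(F)c1`

We have a fluorophenyl ring on C2, a methyl group on C9, and O7 standing between C4 and C5. Let us write the step out as drawn: `C/[CH:9]=[CH:8]/[CH2:4][O:7]/[CH:5]=[CH:2]\c1cccc(F)c1>>C[C@H:9]([CH:8]=[CH2:4])[C@H:2](c1cccc(F)c1)[CH:5]=[O:7]`. As drawn, from left to right, this step is a Claisen-type [3,3]-sigmatropic rearrangement of an allyl vinyl or allyl aryl ether, sulfide or amine.

Reading across the arrow, C2-C9 forms and O7-C4 breaks. C5-O7 rises to a double bond and C4-C8 rises to a double bond, while C2-C5 drops to a single bond and C8-C9 drops to a single bond. The reacting atoms form a ring of six atoms, and the saddle point we are asking about is a boat: those six atoms lie roughly as in the boat form of cyclohexane.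

What should we look for from the structures alone? One would expect a clearly exothermic step, with the new carbonyl group as the driving force. The forecaster reasoned that conjugation of the aryl ring with the enol ether double bond would be lost in the product. That loss was expected to moderate the driving force. The forecaster pictured a concerted shift with O7-C4 partly broken and C2-C9 partly formed. The boat should suffer from eclipsing across those two bonds and from the flagpole contact. The forecaster mistakenly thought that the aryl group on C2 and the methyl group on C9 should also press on each other in the boat, but with one double bond Z and the other E, each group roughly eclipses a hydrogen instead. The forecaster expected the aryl group to lower the cost somewhat by stabilising developing radical-like or ionic character at C2. The forecaster concluded that the boat would cost more than a typical chair.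

Now we need an energy scale. The level is ωB97M-V/def2-TZVP//B3LYP-D3(BJ)/def2-SVP in the gas phase, the energies are given in electronic energy and a barrier is counted from the reactant at its lowest located minimum, unless something else is named.

How high is the saddle point? The calculation gives a 34.2 kcal/mol barrier in electronic energy above the reactant at its lowest located minimum at ωB97M-V/def2-TZVP//B3LYP-D3(BJ)/def2-SVP in the gas phase. The blind forecast of 31.0 kcal/mol for the barrier in electronic energy above the reactant at its lowest located minimum at ωB97M-V/def2-TZVP//B3LYP-D3(BJ)/def2-SVP in the gas phase proved 3.2 kcal/mol too low.

Where we start the count is a choice of its own. Starting from the minimum at the reactant end of the path, we get a 31.5 kcal/mol barrier in electronic energy above the minimum at the reactant end of the path at ωB97M-V/def2-TZVP//B3LYP-D3(BJ)/def2-SVP in the gas phase.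

Let us keep the geometries and change the level. On the geometries optimised at B3LYP-D3(BJ)/def2-SVP, the saddle point's and those of the minima on both sides, the barrier in electronic energy above the reactant at its lowest located minimum in the gas phase comes to 26.5 kcal/mol at B3LYP-D3(BJ)/def2-SVP, 31.5 kcal/mol at B3LYP/6-31G(d), 30.7 kcal/mol at PBE0-D3(BJ)/def2-SVP, 31.9 kcal/mol at ωB97X-D/6-311+G(d,p) and 34.2 kcal/mol at ωB97M-V/def2-TZVP.

We can also take the geometry's own level as our yardstick and go through the shifts one at a time. With B3LYP-D3(BJ)/def2-SVP as the reference, B3LYP/6-31G(d)//B3LYP-D3(BJ)/def2-SVP gives a barrier, counted from the reactant at its lowest located minimum, that is 5.0 kcal/mol higher, in electronic energy in the gas phase. Next on the board, with B3LYP-D3(BJ)/def2-SVP as the reference, PBE0-D3(BJ)/def2-SVP//B3LYP-D3(BJ)/def2-SVP gives a barrier, counted from the reactant at its lowest located minimum, that is 4.2 kcal/mol higher, in electronic energy in the gas phase. The third entry reads across the same way: with B3LYP-D3(BJ)/def2-SVP as the reference, ωB97X-D/6-311+G(d,p)//B3LYP-D3(BJ)/def2-SVP gives a barrier, counted from the reactant at its lowest located minimum, that is 5.4 kcal/mol higher, in electronic energy in the gas phase.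

One more question about the barrier remains. The barrier, counted from the reactant at its lowest located minimum, moves by 0.8 kcal/mol on the way from the gas phase into a conductor-like polarizable continuum model of acetonitrile, at B3LYP-D3(BJ)/def2-SVP, in electronic energy: the two values count as about the same. Likewise, the barrier, counted from the reactant at its lowest located minimum, moves by 0.3 kcal/mol on the way from the gas phase into the SMD (solvation model based on density) continuum model of acetonitrile, at B3LYP-D3(BJ)/def2-SVP, in electronic energy: the two values count as about the same. Turning to the other medium, the barrier, counted from the reactant at its lowest located minimum, moves by 0.4 kcal/mol on the way from the gas phase into a conductor-like polarizable continuum model of toluene, at B3LYP-D3(BJ)/def2-SVP, in electronic energy: the two values count as about the same. Its second model completes the set: the barrier, counted from the reactant at its lowest located minimum, moves by 0.5 kcal/mol on the way from the gas phase into the SMD (solvation model based on density) continuum model of toluene, at B3LYP-D3(BJ)/def2-SVP, in electronic energy: the two values count as about the same.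

Where does the step lead? We arrive at a reaction energy of -13.6 kcal/mol in electronic energy between the reactant and the product, each at its lowest located minimum at ωB97M-V/def2-TZVP//B3LYP-D3(BJ)/def2-SVP in the gas phase. The blind forecast of -16.0 kcal/mol for the reaction energy in electronic energy between the reactant and the product, each at its lowest located minimum at ωB97M-V/def2-TZVP//B3LYP-D3(BJ)/def2-SVP in the gas phase proved 2.4 kcal/mol too low. We also have a reaction energy of -16.2 kcal/mol in electronic energy between the minima at the two ends of the path at ωB97M-V/def2-TZVP//B3LYP-D3(BJ)/def2-SVP in the gas phase. We close with a reaction energy of -12.9 kcal/mol in electronic energy between the minima at the two ends of the path at B3LYP-D3(BJ)/def2-SVP in the gas phase.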